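`C[Si](C)(C)[C@H:2]1[C:5](=O)[CH:3]=[C:8]1C(F)F>>C[Si](C)(C)/[CH:2]=[C:8](/C(F)F)[CH:3]=[C:5]=O`

`COC[C:8]1=[CH:3][C:5](=O)[C@H:2]1[Si](C)(C)C>>COC/[C:8]([CH:3]=[C:5]=O)=[CH:2]/[Si](C)(C)C`

Each of the two reactions drawn here, read from left to right, is an electrocyclic ring opening of a cyclobutenone to a vinylketene.

Same in both the difluoromethyl member and the methoxymethyl member: a four-membered carbon ring holding a ketone, with a trimethylsilyl group attached. Going round the ring by label: C2 carries the silicon and one hydrogen, C5 is the carbonyl carbon, C3 carries one hydrogen, and C8 carries the group that varies. The ring double bond joins C3 and C8. The bond changes are also shared, so I only need them once. C5-C2 breaks, and nothing new forms between separate atoms. C5-C3 rises to a double bond, C8-C2 rises to a double bond, and C3-C8 drops to a single bond. The one thing that differs is the group on C8: in the difluoromethyl member, a carbon with two fluorines and one hydrogen; in the methoxymethyl member, a methylene carrying a methoxy group. C8 is itself a reacting atom, sits in both C3-C8 and C8-C2, and is directly bonded to C2, one end of the breaking bond. Each product is an open chain: C5 is the ketene carbon, double-bonded to C3 and to its oxygen, C3 is attached to C8, and C8 keeps the varied group and is double-bonded to C2, which keeps the trimethylsilyl group and its hydrogen.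

The zero of both barriers is the reactant at its lowest located minimum; the barriers are given in electronic energy, all of them at B3LYP-D3(BJ)/def2-SVP; two barriers that lie 1.0 kcal/mol or less apart count as too close to call; one set of geometries, from the gas phase, serves both media.

The barriers in the gas phase are 23.9 kcal/mol for the difluoromethyl member and 21.7 kcal/mol for the methoxymethyl member; between the two lies a gap of 2.2 kcal/mol, the methoxymethyl member being the lower.

The difluoromethyl member comes to a barrier of 24.5 kcal/mol in a conductor-like polarizable continuum model of toluene, the methoxymethyl member to one of 22.2 kcal/mol; the gap is 2.3 kcal/mol, and the lower barrier is the methoxymethyl member's.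

The change from the gas phase to the conductor-like model of toluene moves the difluoromethyl member's barrier by +0.6 kcal/mol and the methoxymethyl member's by +0.5 kcal/mol; the gap, the methoxymethyl member's barrier less the difluoromethyl member's, goes from -2.2 kcal/mol to -2.3 kcal/mol: a move of 0.1 kcal/mol.

With 350 pairs of 307 reactions of this class counted, the same change of medium moves a barrier by 0.8 kcal/mol in the median and a pair's gap by 0.2 kcal/mol, sizes without sign; eight of ten gaps move by 0.4 kcal/mol or less; of the 237 pairs whose gap is called in the gas phase, the order in the conductor-like model of toluene is the same in 224, the reverse in none and too close to call in 13; this pair is one of those counted.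

For a further pair of this class, what the gap is in the gas phase serves as the estimate in the conductor-like model of toluene, and eight of ten stay within 0.4 kcal/mol of that; against a gap's 0.2 kcal/mol, a barrier's own median move is 0.8 kcal/mol: twice as much or more; what is counted is what the change of medium does to a pair's gap, not the error of the continuum model.

This pair's gap moves by 0.1 kcal/mol, within the allowance of 0.4 kcal/mol; the pair's order holds: the methoxymethyl member has the lower barrier in the gas phase and in the conductor-like model of toluene.

How often such an estimate holds was counted on some computed cases of the class; for further cases it may hold less often.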